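Let us put the whole step on the board, `O=[C:5]=[C:1](Cl)Cl.CC[C:8]#[C:9]C1CC1>>CC[C:8]1=[C:9](C2CC2)[C:1](Cl)(Cl)[C:5]1=O`, and read the groups before anything else. C1 carries two chlorines, and its neighbour C5 carries the oxygen. On the other partner, C8 carries an ethyl group and C9 carries a cyclopropyl group.

The step drawn here, read from left to right, is a [2+2] cycloaddition of a ketene with an alkyne to a cyclobutenone.

C1-C9 forms and C5-C8 forms, so C1, C5, C8 and C9 close a four-membered ring. C1-C5 is drawn double on the left and single on the right, while C8-C9 is drawn triple on the left and double on the right.

We take the saddle point and the minima on both sides as optimised at B3LYP-D3(BJ)/def2-SVP in gas phase, and every other level here is a single point on those geometries. How high is the barrier at the geometry's own level? What does each of the other levels give for this saddle point, and how far does each number lie from the geometry's own?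

Unless something else is named, an energy here is an electronic energy at B3LYP-D3(BJ)/def2-SVP in the gas phase and a barrier is counted from the complex of the two partners. For the saddle point, the calculation gives a barrier of 9.4 kcal/mol at B3LYP-D3(BJ)/def2-SVP in the gas phase, in electronic energy, above the complex of the two partners. We start the single points with a barrier of 7.2 kcal/mol at B3LYP/6-31G(d)//B3LYP-D3(BJ)/def2-SVP in the gas phase, in electronic energy, above the complex of the two partners. Next on the board comes a barrier of 11.1 kcal/mol at B3LYP/def2-SVP//B3LYP-D3(BJ)/def2-SVP in the gas phase, in electronic energy, above the complex of the two partners. We then write down a barrier of 5.9 kcal/mol at PBE0-D3(BJ)/def2-TZVP//B3LYP-D3(BJ)/def2-SVP in the gas phase, in electronic energy, above the complex of the two partners. The final single point brings a barrier of 11.9 kcal/mol at ωB97X-D/def2-TZVP//B3LYP-D3(BJ)/def2-SVP in the gas phase, in electronic energy, above the complex of the two partners.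

Now the reaction energies. We begin with a reaction energy of -55.9 kcal/mol at B3LYP-D3(BJ)/def2-SVP in the gas phase, in electronic energy, between the minima at the two ends of the path. The single points bring a reaction energy of -55.7 kcal/mol at B3LYP/6-31G(d)//B3LYP-D3(BJ)/def2-SVP in the gas phase, in electronic energy, between the minima at the two ends of the path, then a reaction energy of -53.3 kcal/mol at B3LYP/def2-SVP//B3LYP-D3(BJ)/def2-SVP in the gas phase, in electronic energy, between the minima at the two ends of the path. After these we note a reaction energy of -60.0 kcal/mol at PBE0-D3(BJ)/def2-TZVP//B3LYP-D3(BJ)/def2-SVP in the gas phase, in electronic energy, between the minima at the two ends of the path. The board closes this row with a reaction energy of -55.4 kcal/mol at ωB97X-D/def2-TZVP//B3LYP-D3(BJ)/def2-SVP in the gas phase, in electronic energy, between the minima at the two ends of the path.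

How far does each barrier lie from the geometry's own level? We keep the same order on the board. Set against B3LYP-D3(BJ)/def2-SVP, B3LYP/6-31G(d)//B3LYP-D3(BJ)/def2-SVP lowers the barrier, counted from the complex of the two partners, by 2.2 kcal/mol; both barriers are in electronic energy in the gas phase. Next, set against B3LYP-D3(BJ)/def2-SVP, PBE0-D3(BJ)/def2-TZVP//B3LYP-D3(BJ)/def2-SVP lowers the barrier, counted from the complex of the two partners, by 3.5 kcal/mol; both barriers are in electronic energy in the gas phase. Finally, set against B3LYP-D3(BJ)/def2-SVP, ωB97X-D/def2-TZVP//B3LYP-D3(BJ)/def2-SVP raises the barrier, counted from the complex of the two partners, by 2.5 kcal/mol; both barriers are in electronic energy in the gas phase.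

One more line goes on the board. At B3LYP-D3(BJ)/def2-SVP, in electronic energy, the D3(BJ) dispersion term lowers the barrier, counted from the complex of the two partners, by 1.7 kcal/mol.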